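What is the barrier of the step `COC(=O)C[C:4]#[N+:7][S-:1].C[Se][CH:6]=[CH2:3]>>COC(=O)C[C:4]1=[N:7][S:1][CH2:3][C@H:6]1[Se]C`, and how many numbers can its one saddle point carry?

In the nitrile sulfide `COC(=O)C[C:4]#[N+:7][S-:1]`, C4 is triply bonded to N7, N7 carries the formal positive charge, and S1 carries the formal negative charge and stands at the end of the chain. C4 bears a methylene group, and that methylene is joined to the methyl ester group. In the alkene `[CH2:3]=[CH:6][Se]C`, C6 and C3 share the double bond. C6 bears the methylselanyl group and one hydrogen, and C3 is a methylene end. The new bonds are C4-C6 and S1-C3. In the same step C4-N7 drops to a double bond and C6-C3 drops to a single bond. The product `COC(=O)C[C:4]1=[N:7][S:1][CH2:3][C@H:6]1[Se]C` holds a five-membered ring of C4, N7, S1, C3 and C6, and the methylselanyl group stays on C6.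

As drawn, from left to right, this step is a 1,3-dipolar cycloaddition of a nitrile sulfide to an alkene.

How high is the saddle point of this step? How far does that height move from one kind of energy to the next? And how far does it move when the geometries stay and the level changes?

Barriers are counted from the separated molecules; unless something else is named they are given in electronic energy, in the gas phase, at ωB97M-V/def2-TZVP//B3LYP-D3(BJ)/def2-SVP. The calculation gives a barrier of 7.5 kcal/mol in electronic energy above the separated molecules at ωB97M-V/def2-TZVP//B3LYP-D3(BJ)/def2-SVP in the gas phase.

That bare electronic energy is the starting point. Zero-point energy is the vibrational energy that a molecule keeps even at absolute zero. With this term included, the step has a barrier of 8.6 kcal/mol in electronic energy with zero-point energy above the separated molecules at ωB97M-V/def2-TZVP//B3LYP-D3(BJ)/def2-SVP in the gas phase.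

Enthalpy comes next, and here the step shows a barrier of 8.1 kcal/mol in enthalpy above the separated molecules at ωB97M-V/def2-TZVP//B3LYP-D3(BJ)/def2-SVP in the gas phase. The same move can be read on the geometry's own level: going from electronic energy to enthalpy at B3LYP-D3(BJ)/def2-SVP in the gas phase moves the barrier, counted from the separated molecules, by 0.6 kcal/mol, which counts as about the same.

The next kind is free energy, where the calculation arrives at a barrier of 22.1 kcal/mol in free energy (harmonic, 1 atm) above the separated molecules at ωB97M-V/def2-TZVP//B3LYP-D3(BJ)/def2-SVP in the gas phase. On the geometry's own level, going from electronic energy to free energy (harmonic, 1 atm) at B3LYP-D3(BJ)/def2-SVP in the gas phase raises the barrier, counted from the separated molecules, by 14.6 kcal/mol.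

The treatment of the low modes is the next setting, and it brings a barrier of 22.7 kcal/mol in free energy (low modes after Grimme, 1 atm) above the separated molecules at ωB97M-V/def2-TZVP//B3LYP-D3(BJ)/def2-SVP in the gas phase. The matching step on the geometry's own level is this: going from electronic energy to free energy (low modes after Grimme, 1 atm) at B3LYP-D3(BJ)/def2-SVP in the gas phase raises the barrier, counted from the separated molecules, by 15.1 kcal/mol.

The standard state remains. With harmonic modes the step now has a barrier of 20.2 kcal/mol in free energy (harmonic, 1 M) above the separated molecules at ωB97M-V/def2-TZVP//B3LYP-D3(BJ)/def2-SVP in the gas phase. Its counterpart on the geometry's own level reads as a clause of its own: going from electronic energy to free energy (harmonic, 1 M) at B3LYP-D3(BJ)/def2-SVP in the gas phase raises the barrier, counted from the separated molecules, by 12.7 kcal/mol.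

With the Grimme treatment of the low modes, the same standard state brings a barrier of 20.8 kcal/mol in free energy (low modes after Grimme, 1 M) above the separated molecules at ωB97M-V/def2-TZVP//B3LYP-D3(BJ)/def2-SVP in the gas phase. Once more on the geometry's own level, going from electronic energy to free energy (low modes after Grimme, 1 M) at B3LYP-D3(BJ)/def2-SVP in the gas phase raises the barrier, counted from the separated molecules, by 13.2 kcal/mol.

Now the kind of energy stays electronic and only the level changes. With the saddle point and the minima on both sides kept as optimised at B3LYP-D3(BJ)/def2-SVP, the barrier in electronic energy above the separated molecules in the gas phase comes to 2.0 kcal/mol at B3LYP-D3(BJ)/def2-SVP, 6.9 kcal/mol at ωB97X-D/def2-SVP, 10.3 kcal/mol at ωB97X-D/def2-TZVP and 7.5 kcal/mol at ωB97M-V/def2-TZVP.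

Two of these levels can be placed beside the level of the geometries. Set against B3LYP-D3(BJ)/def2-SVP, ωB97X-D/def2-SVP//B3LYP-D3(BJ)/def2-SVP raises the barrier, counted from the separated molecules, by 4.9 kcal/mol, both in electronic energy in the gas phase. Likewise, set against B3LYP-D3(BJ)/def2-SVP, ωB97X-D/def2-TZVP//B3LYP-D3(BJ)/def2-SVP raises the barrier, counted from the separated molecules, by 8.3 kcal/mol, both in electronic energy in the gas phase.

Where does the step lead?

The step has a reaction energy of -46.1 kcal/mol in electronic energy between the minima at the two ends of the path at ωB97M-V/def2-TZVP//B3LYP-D3(BJ)/def2-SVP in the gas phase.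

The path shows a reaction energy of -38.0 kcal/mol in electronic energy between the minima at the two ends of the path at B3LYP-D3(BJ)/def2-SVP in the gas phase.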